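Exam question: by which paths can the two starting molecules close a ring, and what do the calculated barriers and transition states say about these paths?

The dipole `COC(=O)C[N+:9](=[CH2:7])[O-:8]` carries the ester-bearing methylene group on N9. Its reacting ends are C7, a bare methylene end, and O8. The alkene `FC(F)(F)[CH:5]=[CH2:2]` has a bare methylene end at C2 and carries the trifluoromethyl group on C5.

Two ways of joining are open. In the first, `COC(=O)C[N+:9](=[CH2:7])[O-:8].FC(F)(F)[CH:5]=[CH2:2]>>COC(=O)C[N:9]1[CH2:7][C@H:5](C(F)(F)F)[CH2:2][O:8]1`, C7-C5 and O8-C2 form, and the paths of this kind are named substituted carbon at carbon. In the second, `COC(=O)C[N+:9](=[CH2:7])[O-:8].FC(F)(F)[CH:5]=[CH2:2]>>COC(=O)C[N:9]1[CH2:7][CH2:2][C@H:5](C(F)(F)F)[O:8]1`, C7-C2 and O8-C5 form, and these paths are named substituted carbon at oxygen. Either way a ring of five atoms closes, and C7-N9 and the alkene bond each drop to a single bond. Each way of joining has an endo and an exo form, so four paths start from the same molecules.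

The forecaster reasoned that the trifluoromethyl group would lower the empty orbital of the alkene. Mistaking C7 for the nucleophilic end, which in a nitrone is the oxygen, it reasoned that C2 would then be the better site for C7. On the same premise, it argued that O8 would suit C5 better. The forecaster expected that the paths with the substituted carbon at oxygen would have the lower barriers. It thought that an endo arrangement would gain nothing from overlap with the trifluoromethyl group. It expected repulsion between that group and the ester-bearing substituent on nitrogen when the two lay on the same side. Exo should therefore carry the lower barrier in both regiochemistries. The forecaster expected that the barriers would rise from exo at oxygen through endo at oxygen and exo at carbon to endo at carbon.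

Unless the sentence names something else, read every energy as electronic energy at ωB97M-V/def2-TZVP on geometries from B3LYP-D3(BJ)/def2-SVP in the gas phase and every barrier as measured from the separated molecules. For the four barriers, the blind forecast that the barriers would rise in the order the exo substituted carbon at oxygen path, the endo substituted carbon at oxygen path, the exo substituted carbon at carbon path and the endo substituted carbon at carbon path stays open: the calculation does not settle it: in rising order of the barrier in electronic energy above the separated molecules at ωB97M-V/def2-TZVP//B3LYP-D3(BJ)/def2-SVP in the gas phase: the endo substituted carbon at carbon path, 7.6 kcal/mol, and the exo substituted carbon at carbon path, 8.1 kcal/mol, and the exo substituted carbon at oxygen path, 8.5 kcal/mol, and the endo substituted carbon at oxygen path, 8.6 kcal/mol, about the same.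

The next question concerns the transition states themselves. The bond orders are of Wiberg's kind, in the IAO basis and the charges are IAO charges, at B3LYP-D3(BJ)/def2-SVP. In the calculation, the transition state is early in all four paths. Path by path, on average the two forming bonds stand at 36% of their change in bond order at the transition state of the exo substituted carbon at carbon path, and on average the two forming bonds stand at 36% of their change in bond order at the transition state of the endo substituted carbon at oxygen path. The other two paths give a matching pair of figures: on average the two forming bonds stand at 37% of their change in bond order at the transition state of the endo substituted carbon at carbon path, and on average the two forming bonds stand at 34% of their change in bond order at the transition state of the exo substituted carbon at oxygen path.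

Now the verdict on the paths with C5 at C7. Here the barrier in electronic energy above the separated molecules at ωB97M-V/def2-TZVP//B3LYP-D3(BJ)/def2-SVP in the gas phase of the exo substituted carbon at carbon path and that of the endo substituted carbon at carbon path lie 0.5 kcal/mol apart, which counts as about the same. The endo substituted carbon at carbon path and the exo substituted carbon at carbon path lie too close to name a winner. Across the series the calculation finds a range of 1.1 kcal/mol between the lowest and the highest value of the barrier in electronic energy above the separated molecules at ωB97M-V/def2-TZVP//B3LYP-D3(BJ)/def2-SVP in the gas phase in the series. Within that span, the barrier in electronic energy above the separated molecules at ωB97M-V/def2-TZVP//B3LYP-D3(BJ)/def2-SVP in the gas phase of the exo substituted carbon at oxygen path and that of the endo substituted carbon at carbon path lie 0.9 kcal/mol apart, which counts as about the same. The last pair to set side by side is endo at oxygen and endo at carbon: the barrier in electronic energy above the separated molecules at ωB97M-V/def2-TZVP//B3LYP-D3(BJ)/def2-SVP in the gas phase of the endo substituted carbon at oxygen path lies 1.1 kcal/mol above that of the endo substituted carbon at carbon path. At this level, that pair goes against the guess that endo at oxygen would lie lower, though the barriers are too close to settle the full order.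

What sets the transition states apart? On the balance of the two forming bonds, in rising order of the synchronicity at the transition state: the endo substituted carbon at oxygen path, 0.86, and the exo substituted carbon at oxygen path, 0.88, about the same; the endo substituted carbon at carbon path, 0.97, and the exo substituted carbon at carbon path, 0.97, about the same. For the paths with C5 at C7, at the transition state of the exo substituted carbon at carbon path, O8-C2 and C7-C5 are about equally far along, and at the transition state of the endo substituted carbon at carbon path, O8-C2 and C7-C5 are about equally far along.

The alkene carbons also carry charges that can be set side by side. One path of the first kind has C5 with a charge of -0.26 e at the transition state of the exo substituted carbon at carbon path and C2 with a charge of -0.20 e. One path of the second kind has C2 with a charge of -0.30 e at the transition state of the endo substituted carbon at oxygen path and C5 with a charge of -0.15 e.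

Now the ring closure as a whole. Two of the paths come to a reaction energy on the exo substituted carbon at carbon path of -38.9 kcal/mol in electronic energy between the separate, relaxed molecules of the two sides at ωB97M-V/def2-TZVP//B3LYP-D3(BJ)/def2-SVP in the gas phase and a reaction energy on the endo substituted carbon at oxygen path of -38.0 kcal/mol in electronic energy between the separate, relaxed molecules of the two sides at ωB97M-V/def2-TZVP//B3LYP-D3(BJ)/def2-SVP in the gas phase. The other two come to a reaction energy on the endo substituted carbon at carbon path of -38.9 kcal/mol in electronic energy between the separate, relaxed molecules of the two sides at ωB97M-V/def2-TZVP//B3LYP-D3(BJ)/def2-SVP in the gas phase and a reaction energy on the exo substituted carbon at oxygen path of -39.4 kcal/mol in electronic energy between the separate, relaxed molecules of the two sides at ωB97M-V/def2-TZVP//B3LYP-D3(BJ)/def2-SVP in the gas phase.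

For comparison, the calculation also has a 2.5 kcal/mol barrier in electronic energy above the separated molecules at B3LYP-D3(BJ)/def2-SVP in the gas phase on the exo substituted carbon at carbon path and a 1.5 kcal/mol barrier in electronic energy above the separated molecules at B3LYP-D3(BJ)/def2-SVP in the gas phase on the endo substituted carbon at oxygen path. The remaining two paths have a 1.0 kcal/mol barrier in electronic energy above the separated molecules at B3LYP-D3(BJ)/def2-SVP in the gas phase on the endo substituted carbon at carbon path and a 2.6 kcal/mol barrier in electronic energy above the separated molecules at B3LYP-D3(BJ)/def2-SVP in the gas phase on the exo substituted carbon at oxygen path.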